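What sits at the reacting atoms in `[CH:5]#[N+:9][O-:7].FC(F)(F)[CH:3]=[O:6]>>FC(F)(F)[C@@H:3]1[O:7][N:9]=[CH:5][O:6]1`? C5 carries one hydrogen and is bonded otherwise only to N9. C3 carries a hydrogen and the trifluoromethyl group, and O6 is its carbonyl oxygen.

As drawn, from left to right, this step is a 1,3-dipolar cycloaddition of a nitrile oxide to a carbonyl group.

What stands on each side? On the left are two molecules: the nitrile oxide, with its atoms in the order C5, N9, O7, a formal positive charge on N9 and a formal negative charge on O7; and the aldehyde, with C3 as its carbonyl carbon. On the right is one neutral molecule, a five-membered ring running C3, O7, N9, C5, O6.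

Which bonds change as drawn? Two bonds are new: C5-O6 and O7-C3. None breaks. C5-N9, triple on the left, is double on the right, and O6-C3 drops to a single bond.

What does C3 bear on the right? It bears hydrogen, the trifluoromethyl group, O6 and O7, four different partners, and the drawing gives it one configuration.

The two levels differ in how the energy is computed, not in the structures: the geometries are those of B3LYP-D3(BJ)/def2-SVP; the energies are electronic, in the gas phase; a reaction energy is the difference between the separate, relaxed molecules of the two sides.

For this step the calculation gives a reaction energy of -42.9 kcal/mol at M06-2X/def2-TZVP and of -43.4 kcal/mol at ωB97M-V/def2-TZVP: the reaction energy shifts by -0.5 kcal/mol.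

For this class (73 counted steps), shifts run from -2.7 kcal/mol to -1.2 kcal/mol in eight cases of ten, with a median of -2.1 kcal/mol; this step is among those counted and lies over that span.

For a further step in this class, the class's rule gives that step's reaction energy at ωB97M-V/def2-TZVP as the one at M06-2X/def2-TZVP less 2.1 kcal/mol, allowing 0.9 kcal/mol (how far that span reaches from its median); such a margin covers the move from one level to the other and says nothing of the error left at the second.

This step by the rule: -42.9 kcal/mol less 2.1 kcal/mol comes to -45.0 kcal/mol, against -43.4 kcal/mol at ωB97M-V/def2-TZVP; the two values lie 1.6 kcal/mol apart, outside the margin.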